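Study note on this step, for later use. The forecaster saw the structures, the bonds that change, the level and the medium, and it saw no number of the calculation. The reaction as drawn is `[BH3-:5][NH3+:4].CCC[C:7](C1CC1)=[O:9]>>[BH2:5][NH2:4].CCC[C@@H:7](C1CC1)[OH:9]`. As drawn, from left to right, this step is a transfer of two hydrogens from an amine borane to a carbonyl group. Partner A is `[BH3-:5][NH3+:4]`, which bears N4, B5, H5 and H4, and partner B is `CCC[C:7](=[O:9])C1CC1`, which bears C7 and O9.

Reading the drawing: B5 carries H5 and is bonded to N4, and N4 carries H4. In the ketone, C7 is double-bonded to O9 and carries a propyl chain and a cyclopropyl ring. H5-C7 and H4-O9 form, B5-H5 and H4-N4 break, and C7-O9 drops to a single bond.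

The forecaster pictured the hydride on B5 moving to C7 and the proton on N4 moving to O9 in one cyclic arrangement. It reasoned that the hydride motion would be the real event because boron bore a formal negative charge. It argued that the proton would move only in response, once negative charge had built up on O9. It thought the cyclopropyl ring would donate into the carbonyl and make C7 slightly less electrophilic. The forecaster judged that breaking two bonds and forming two would be intrinsically demanding, and that the ketone's substituents would add a little to the barrier. For the geometry, it expected the hydride to sit between boron and carbon. It expected the proton to stay close to N4, with H4-N4 only mildly stretched. The forecaster concluded that the transition state would be central overall.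

Now the calculation. Energies are given in electronic energy at ωB97M-V/def2-TZVP//B3LYP-D3(BJ)/def2-SVP in the gas phase, unless something else is named, and a barrier is counted from the separated molecules. The path has a single stage, and its saddle point has a single imaginary frequency of 922i cm-1. The climb comes out as a barrier of 7.8 kcal/mol in electronic energy above the separated molecules at ωB97M-V/def2-TZVP//B3LYP-D3(BJ)/def2-SVP in the gas phase. The blind forecast of 24.0 kcal/mol for the barrier in electronic energy above the separated molecules at ωB97M-V/def2-TZVP//B3LYP-D3(BJ)/def2-SVP in the gas phase was 16.2 kcal/mol too high. Over the whole step, end to end, the calculation has a -17.1 kcal/mol reaction energy in electronic energy between the separate, relaxed molecules of the two sides at ωB97M-V/def2-TZVP//B3LYP-D3(BJ)/def2-SVP in the gas phase.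

What goes into reaching the saddle point? Getting the partners into their transition-state geometry has a price: the electronic distortion energy of partner B at B3LYP-D3(BJ)/def2-SVP in the gas phase, 17.0 kcal/mol, is smaller than that of partner A, 23.6 kcal/mol. Against that stands an electronic interaction energy of -38.8 kcal/mol between the two distorted partners at the transition state at B3LYP-D3(BJ)/def2-SVP in the gas phase. Frontier orbitals next: the gap from the HOMO of partner A to the LUMO of partner B at B3LYP-D3(BJ)/def2-SVP, 7.0 eV, and the gap from the HOMO of partner B to the LUMO of partner A at B3LYP-D3(BJ)/def2-SVP, 6.9 eV, are about the same.

On to the individual bonds, beginning with the carbon that receives H5. The path ends at an H5-C7 distance of 1.11 Å at the product end of the path. The optimised structure has an H5-C7 distance of 1.39 Å at the transition state. The forecast of 1.50 Å for H5-C7 was 0.11 Å too long. On the boron side, the path starts from a B5-H5 distance of 1.23 Å at the reactant end of the path, and the saddle point has a B5-H5 distance of 1.36 Å at the transition state.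

Now H4, starting at nitrogen. The path opens with an H4-N4 distance of 1.03 Å at the reactant end of the path. The saddle point has an H4-N4 distance of 1.18 Å at the transition state. The forecast of 1.12 Å for H4-N4 was 0.06 Å too short, which counts as a hit. On the oxygen side, the saddle point has an H4-O9 distance of 1.31 Å, and the path ends at an H4-O9 distance of 0.97 Å at the product end of the path.

Lengths alone leave open how far each bond has come. By bond order is meant the Wiberg bond order in the IAO basis, by charge the IAO charge, at B3LYP-D3(BJ)/def2-SVP. The bond order of H5-C7 at the transition state, 0.41, is larger than that of H4-O9, 0.34. The bond order of H4-N4 at the transition state, 0.56, and that of B5-H5, 0.52, are about the same. The carbonyl bond stands at a bond order of 1.31 for C7-O9 at the transition state, and the bond between boron and nitrogen at a bond order of 0.93 for B5-N4. Between the partners, partner A has given up 0.23 e of charge at the transition state, and partner B has taken up 0.23 e of charge at the transition state.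

For the motion at the saddle point, H5-C7 makes up 32% of the stretching of the four forming and breaking bonds in the imaginary mode, and H4-O9 makes up 30% of the stretching of the four forming and breaking bonds in the imaginary mode. Of the remaining two, H4-N4 makes up 24% of the stretching of the four forming and breaking bonds in the imaginary mode, and B5-H5 makes up 14% of the stretching of the four forming and breaking bonds in the imaginary mode.

Progress, bond by bond: H5-C7 has made 44% of its change in bond order at the transition state, and B5-H5 has made 47% of its change in bond order. On the proton's side, H4-O9 has made 35% of its change in bond order, and H4-N4 has made 34% of its change in bond order. On average the four forming and breaking bonds stand at 40% of their change in bond order. The blind forecast that the transition state would be central holds: the transition state is central.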